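The frontier orbitals of the two molecules in `C[CH:6]=[N+:4]=[N-:2].COC[C:3](C)=[S:5]>>COC[C@:3]1(C)[N:2]=[N:4][C@H:6](C)[S:5]1` are the natural place to begin. Partner A is `C[CH:6]=[N+:4]=[N-:2]`, which bears N2, N4 and C6, and partner B is `COC[C:3](C)=[S:5]`, which bears C3 and S5. Partner A has the HOMO of partner A at -5.7 eV at B3LYP-D3(BJ)/def2-SVP and the LUMO of partner A at -1.2 eV at B3LYP-D3(BJ)/def2-SVP. Partner B has the HOMO of partner B at -5.9 eV at B3LYP-D3(BJ)/def2-SVP and the LUMO of partner B at -2.1 eV at B3LYP-D3(BJ)/def2-SVP. Which occupied orbital lies closer to the empty orbital of the other partner? Pairing the orbitals across the two molecules settles this: the gap from the HOMO of partner B to the LUMO of partner A at B3LYP-D3(BJ)/def2-SVP, 4.7 eV, is larger than the gap from the HOMO of partner A to the LUMO of partner B at B3LYP-D3(BJ)/def2-SVP, 3.6 eV.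

As drawn, from left to right, this step is a 1,3-dipolar cycloaddition of a diazo compound to a thiocarbonyl group.

The drawn structures show what has to change. Two bonds form, C6-S5 and N2-C3, and a five-membered ring closes through C3, N2, N4, C6 and S5. S5-C3 drops to a single bond, and so does C6-N4. C3 carries a methyl group and a methoxymethyl group, whereas C6 carries a methyl group and a hydrogen. Does one new bond run ahead of the other, and where on the path does the transition state lie?

Charges are IAO charges and bond orders are Wiberg bond orders in the IAO basis, at B3LYP-D3(BJ)/def2-SVP. The optimised saddle point has 2.51 Å for C6-S5 and 2.28 Å for N2-C3 at the transition state. The two new bonds carry a C6-S5 bond order of 0.30 and an N2-C3 bond order of 0.29. On average the two forming bonds stand at 29% of their change in bond order, and at the transition state, C6-S5 and N2-C3 are about equally far along. As for the sequence, along the path C6-S5 and N2-C3 change together, and the path has a single stage. The transition state is early.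

Do the charges shift at the reacting atoms? C6 has -0.22 e on C6 at the reactant end of the path and -0.10 e on C6 at the transition state. S5 has -0.10 e on S5 at the reactant end of the path and -0.15 e on S5 at the transition state.

What does it cost to bend each partner into shape? Energies are given in electronic energy at ωB97X-D/def2-TZVP//B3LYP-D3(BJ)/def2-SVP in the gas phase, unless something else is named, and a barrier is counted from the complex of the two partners. On the cost of bending, the electronic distortion energy of partner A at B3LYP-D3(BJ)/def2-SVP in the gas phase, 12.3 kcal/mol, is larger than that of partner B, 5.8 kcal/mol. Set against this stands an electronic interaction energy of -18.3 kcal/mol between the two distorted partners at the transition state at B3LYP-D3(BJ)/def2-SVP in the gas phase. How high is the climb? The calculation gives a 9.7 kcal/mol barrier in electronic energy above the complex of the two partners at ωB97X-D/def2-TZVP//B3LYP-D3(BJ)/def2-SVP in the gas phase. Where does the step end? The path closes with a reaction energy in electronic energy between the minima at the two ends of the path at ωB97X-D/def2-TZVP//B3LYP-D3(BJ)/def2-SVP in the gas phase that comes to -32.1 kcal/mol.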